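`[CH:5]#[N+:7][O-:3].CCO[C:9]1=[CH:4]C(=O)CCC1`

Study notes, cycloaddition pair. Both members use the same ring partner, `CCO[C:9]1=[CH:4]C(=O)CCC1`. C9 carries the ethoxy group, and C4 carries one hydrogen and sits next to the ketone carbon. The other partner is a three-atom chain of C5, N7 and O3: `[CH:5]#[N+:7][O-:3]` in the hydrogen member, `[O-:3][N+:7]#[C:5]Cl` in the chloro member. The one change is the group on C5, hydrogen against chlorine. That group sits right on a reacting atom: C5 gains a bond to C4, and O3 gains a bond to C9. C4-C9 is drawn double in the ring partner and drops to a single bond, and C5-N7 drops from a triple to a double bond.

The forecaster reasoned that the electron-rich C4 would attack C5, and that the barrier should depend on how electron-poor C5 is. It expected chlorine to make C5 a better electrophile, by inductive withdrawal and by lowering the accepting orbital of the chain. The forecaster reasoned that the hydrogen member would lack this activation. It expected a small penalty from the size of chlorine and from bending at C5, and it thought these terms would offset part of the activation. The forecaster concluded that the chloro member would have the lower barrier, and it put a figure on the gap.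

The level is ωB97M-V/def2-TZVP//B3LYP-D3(BJ)/def2-SVP in the gas phase and the energies are given in electronic energy, unless something else is named; a barrier is counted from the separated molecules. On the ordering of the two members, the blind forecast that the chloro member would have the lower barrier holds: the barrier in electronic energy above the separated molecules at ωB97M-V/def2-TZVP//B3LYP-D3(BJ)/def2-SVP in the gas phase for the chloro member, 8.9 kcal/mol, is lower than that for the hydrogen member, 14.1 kcal/mol. The barrier in electronic energy above the separated molecules at ωB97M-V/def2-TZVP//B3LYP-D3(BJ)/def2-SVP in the gas phase of the chloro member lies 5.2 kcal/mol below that of the hydrogen member. The blind forecast of 1.5 kcal/mol for the gap by which the chloro member would lie below the other, both barriers taken in electronic energy above the separated molecules at ωB97M-V/def2-TZVP//B3LYP-D3(BJ)/def2-SVP in the gas phase, came out 3.7 kcal/mol too small. For the same pair, the barrier in electronic energy above the separated molecules at B3LYP-D3(BJ)/def2-SVP in the gas phase for the hydrogen member, 9.7 kcal/mol, is higher than that for the chloro member, 3.7 kcal/mol.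

The group sits on C5. The bond to ask about next is C5-C4. C5-C4 at the transition state of the hydrogen member, 2.15 Å, is shorter than that bond at the transition state of the chloro member, 2.26 Å. By bond order is meant the Wiberg bond order in the IAO basis, at B3LYP-D3(BJ)/def2-SVP. Along the same bond, the share of its change in bond order that C5-C4 has made at the transition state of the hydrogen member, 31%, is larger than that at the transition state of the chloro member, 24%. Then the other new bond, O3-C9. The two members are about the same in the O3-C9 distance and the share of its change in bond order that O3-C9 has made, all at the transition state. The transition state is early in both members.

The products are `CCO[C@@]12CCCC(=O)[C@@H]1C=NO2` and `CCO[C@]12CCCC(=O)[C@H]1C(Cl)=NO2`, each with a new ring of five atoms fused to the six-membered ring. At the product end, the reaction energy in electronic energy between the separate, relaxed molecules of the two sides at ωB97M-V/def2-TZVP//B3LYP-D3(BJ)/def2-SVP in the gas phase for the hydrogen member, -44.4 kcal/mol, is higher than that for the chloro member, -54.6 kcal/mol.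

Does the C5-C4 distance at the transition state go along with the barrier here?

In this pair the lower barrier in electronic energy above the separated molecules at ωB97M-V/def2-TZVP//B3LYP-D3(BJ)/def2-SVP in the gas phase goes with the longer C5-C4 distance at the transition state.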